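Take nothing on trust; start at the reactant end of the path, where every bond stands as drawn, and ask of the drawing what it can answer and no more. The step is `C1CC(CC[S@H+:5][SiH2-:3])C1>>C1CC(CC[S:5][SiH3:3])C1`. The step drawn here, read from left to right, is a shift of a hydrogen from sulfur to silicon in the Lewis adduct of a silylene with a single thiol molecule, the second half of the insertion into the S-H bond, computed in the gas phase.

Now check the drawing atom by atom. On the left, S5 has three neighbours: Si3, H5 and a carbon of the side chain. It bears the formal positive charge. Si3 bears the formal negative charge and holds S5 and two hydrogens of its own. The side chain runs through two methylene groups to a ring of four carbon atoms, and the ring is drawn alike on both sides of the arrow. On the right, S5 holds Si3 and that carbon, Si3 holds three hydrogens, and both formal charges are gone. Si3 and S5 are joined on both sides of the arrow. The atom that changes partners is H5: Si3-H5 forms and S5-H5 breaks. Those are the two bonds to test.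

A drawing holds no energies and no distances. What stays open is the place of the transition state along the path and the height of the climb. Any figure needs its terms fixed: unless the sentence names something else, read every energy as electronic energy at B3LYP-D3(BJ)/def2-SVP in the gas phase and every barrier as measured from the minimum at the reactant end of the path. Talk of bonds needs the same care: by bond order is meant the Wiberg bond order in the IAO basis, by charge the IAO charge.

Start with H5 itself. How far does it stand from Si3, and how far from S5? 11% into the stretch of the path in which the bonds change, the electronic energy at B3LYP-D3(BJ)/def2-SVP in the gas phase stands at 9.8 kcal/mol above the minimum at the reactant end of the path; Si3-H5 is 2.18 Å long (bond order 0.09), S5-H5 is 1.37 Å long (0.89).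

Keep the eye on Si3 and S5. Where along the path does the transition state lie? The transition state is reached at 59% of the stretch of the path in which the bonds change. And how far have the two bonds changed there? At the transition state the two forming and breaking bonds stand, on average, at 57% of their change in bond order; under 40% counts as early and over 60% as late, so it is central; the per cent of the stretch measures something else, the place on the way. How high is that transition state? The calculation gives a barrier of 14.7 kcal/mol in electronic energy above the minimum at the reactant end of the path at B3LYP-D3(BJ)/def2-SVP in the gas phase. A second level sets beside it a barrier of 18.8 kcal/mol in electronic energy above the minimum at the reactant end of the path at ωB97M-V/def2-TZVP//B3LYP-D3(BJ)/def2-SVP in the gas phase.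

And H5 at the transition state: how far from Si3, how far from S5? 59% into the stretch of the path in which the bonds change, the electronic energy at B3LYP-D3(BJ)/def2-SVP in the gas phase stands at 14.7 kcal/mol above the minimum at the reactant end of the path; Si3-H5 is 1.66 Å long (bond order 0.53), S5-H5 is 1.62 Å long (0.45). At 59% of that stretch the path is not yet at its end: the energy there lies 58.1 kcal/mol above the minimum at the product end of the path. The step as drawn has a reaction energy that comes to -43.4 kcal/mol in electronic energy between the minima at the two ends of the path at B3LYP-D3(BJ)/def2-SVP in the gas phase.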